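`Fc1ccc([N:5]=[N+:2]=[N-:1])cc1.C[C:9](CC#N)=[CH2:8]`

Question: what is the barrier of this step, given that one saddle point can be quoted as several correct numbers?

The bonds change in a ring of five atoms, N5, N2, N1, C8 and C9, in the step `Fc1ccc([N:5]=[N+:2]=[N-:1])cc1.C[C:9](CC#N)=[CH2:8]>>C[C@@:9]1(CC#N)[N:5](c2ccc(F)cc2)[N:2]=[N:1][CH2:8]1`.

As drawn, from left to right, this step is a 1,3-dipolar cycloaddition of an azide to an alkene.

N5 carries the fluorophenyl ring and N1 is the terminal nitrogen of the azide. C8 is the methylene end of the alkene, while C9 bears the methyl group and the cyanomethyl group. Two bonds form, N5-C9 and N1-C8. N5-N2 drops to a single bond, and C9-C8 drops to a single bond.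

How high is the saddle point of this step? From which minimum is its height counted? What do other levels give for the same geometries, and what does a surrounding solvent model do?

The setting, unless another is named: electronic energy, ωB97M-V/def2-TZVP//B3LYP-D3(BJ)/def2-SVP, the gas phase, with a barrier measured from the separated molecules.

The step has a barrier of 18.7 kcal/mol in electronic energy above the separated molecules at ωB97M-V/def2-TZVP//B3LYP-D3(BJ)/def2-SVP in the gas phase.

The two molecules can also meet in a complex, and that minimum is a starting point of its own. Counted from there, the step has a barrier of 26.3 kcal/mol in electronic energy above the complex of the two partners at ωB97M-V/def2-TZVP//B3LYP-D3(BJ)/def2-SVP in the gas phase.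

The distance between the two zeros is a quantity in its own right. Counted from the complex of the two partners the barrier in electronic energy at B3LYP-D3(BJ)/def2-SVP in the gas phase is 9.1 kcal/mol higher than counted from the separated molecules. One caution: in a basis of this size each partner borrows the other's basis functions once the two are close, which lowers the complex and the transition state by a few kcal/mol against the separated molecules (basis-set superposition).

Now the second variable comes in: the structures stay as they are and the method of the energy changes. What does each method give? With the saddle point and the minima on both sides kept as optimised at B3LYP-D3(BJ)/def2-SVP, the barrier in electronic energy above the separated molecules in the gas phase comes to 12.2 kcal/mol at B3LYP-D3(BJ)/def2-SVP, 15.8 kcal/mol at PBE0-D3(BJ)/def2-TZVP, 16.4 kcal/mol at ωB97X-D/def2-SVP, 20.7 kcal/mol at ωB97X-D/def2-TZVP and 18.7 kcal/mol at ωB97M-V/def2-TZVP.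

Each shift is read against the level of the geometries. From B3LYP-D3(BJ)/def2-SVP to PBE0-D3(BJ)/def2-TZVP//B3LYP-D3(BJ)/def2-SVP the barrier, counted from the separated molecules, rises by 3.6 kcal/mol; both barriers are in electronic energy in the gas phase. Next, from B3LYP-D3(BJ)/def2-SVP to ωB97X-D/def2-SVP//B3LYP-D3(BJ)/def2-SVP the barrier, counted from the separated molecules, rises by 4.2 kcal/mol; both barriers are in electronic energy in the gas phase. Third, from B3LYP-D3(BJ)/def2-SVP to ωB97X-D/def2-TZVP//B3LYP-D3(BJ)/def2-SVP the barrier, counted from the separated molecules, rises by 8.5 kcal/mol; both barriers are in electronic energy in the gas phase.

What happens when a continuum surrounds the molecules? Going from the gas phase to a conductor-like polarizable continuum model of acetonitrile at B3LYP-D3(BJ)/def2-SVP, in electronic energy, raises the barrier, counted from the separated molecules, by 1.2 kcal/mol. Next, going from the gas phase to the SMD (solvation model based on density) continuum model of acetonitrile at B3LYP-D3(BJ)/def2-SVP, in electronic energy, moves the barrier, counted from the separated molecules, by 0.1 kcal/mol: the two values count as about the same. The second solvent is treated in the same two ways. Going from the gas phase to a conductor-like polarizable continuum model of toluene at B3LYP-D3(BJ)/def2-SVP, in electronic energy, moves the barrier, counted from the separated molecules, by 0.8 kcal/mol: the two values count as about the same. Then, going from the gas phase to the SMD (solvation model based on density) continuum model of toluene at B3LYP-D3(BJ)/def2-SVP, in electronic energy, moves the barrier, counted from the separated molecules, by 0.1 kcal/mol: the two values count as about the same.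

Where does the step lead?

The step shows a -15.9 kcal/mol reaction energy in electronic energy between the minima at the two ends of the path at B3LYP-D3(BJ)/def2-SVP in the gas phase.

The path also shows a -20.9 kcal/mol reaction energy in electronic energy between the minima at the two ends of the path at ωB97M-V/def2-TZVP//B3LYP-D3(BJ)/def2-SVP in the gas phase.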